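The question is how the reaction `N#CC[N:1]=[N+:9]=[N-:3].COC(=O)[CH:5]=[C:6](C)C>>COC(=O)[C@@H:5]1[N:3]=[N:9][N:1](CC#N)[C:6]1(C)C` runs from its two partners to the ring, how high its barrier stands, and how its two new bonds develop along the path.

As drawn, from left to right, this step is a 1,3-dipolar cycloaddition of an azide to an alkene.

The answer begins with the drawn structures. In the azide, N1 carries the cyanomethyl group, and a methylene carbon links N1 to the cyano group. N9, the middle nitrogen, bears the formal positive charge, and N3, the terminal nitrogen, bears the formal negative charge. In the alkene, C5 carries the methyl ester group and one hydrogen, while C6 carries two methyl groups and no hydrogen. The two ends of the azide chain, N1 and N3, meet the two alkene carbons: N1-C6 forms and N3-C5 forms. The drawn product therefore holds a ring of five atoms, running C5, N3, N9, N1, C6. In that ring C6-C5 drops to a single bond, and N1-N9 drops to a single bond. N3 and N9 share a double bond in the drawn product. C5 keeps the ester group and its hydrogen, and C6 keeps both methyl groups.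

Two conventions come in here. Barriers are counted from the complex of the two partners; unless something else is named they are given in electronic energy, in the gas phase, at B3LYP-D3(BJ)/def2-SVP. By bond order is meant the Wiberg bond order in the IAO basis, by charge the IAO charge.

Reading from the reactant end, the atoms to look at are N1 with C6 and N3 with C5. 2% into the stretch of the path in which the bonds change, the electronic energy at B3LYP-D3(BJ)/def2-SVP in the gas phase stands at 11.0 kcal/mol above the complex of the two partners; N1-C6 is 2.50 Å long (bond order 0.06), N3-C5 is 2.65 Å long (0.04).

Where does the transition state lie in that stretch? The transition state comes at 43% of the stretch of the path in which the bonds change.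

And by the bond changes, where does the transition state stand? Judged by how far the bond changes have come, the transition state is early.

How high does the transition state stand above the complex of the two partners? The calculation gives a barrier of 19.5 kcal/mol in electronic energy above the complex of the two partners at B3LYP-D3(BJ)/def2-SVP in the gas phase, and beside it stands a barrier of 23.7 kcal/mol in electronic energy above the complex of the two partners at ωB97M-V/def2-TZVP//B3LYP-D3(BJ)/def2-SVP in the gas phase.

Now to the two new bonds, N1-C6 and N3-C5. They start from different ends of the azide: N1 carries the cyanomethyl group and N3 carries no substituent.

Do N1-C6 and N3-C5 change together or one after the other? Along the path N3-C5 and N1-C6 change together.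

Which of the two has come further at the transition state? At the transition state, N3-C5 and N1-C6 are about equally far along. The path has a single stage.

Then the atoms to look at are again N1 with C6 and N3 with C5. 75% into the stretch of the path in which the bonds change, the electronic energy at B3LYP-D3(BJ)/def2-SVP in the gas phase stands at 7.7 kcal/mol above the complex of the two partners; N1-C6 is 1.80 Å long (bond order 0.69), N3-C5 is 1.83 Å long (0.73).

The point at 75% of that stretch is not the path's end: its energy stands 24.3 kcal/mol above the minimum at the product end of the path. The calculation finds a reaction energy in electronic energy between the minima at the two ends of the path at B3LYP-D3(BJ)/def2-SVP in the gas phase that comes to -16.6 kcal/mol.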